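How high is the barrier of the step `O=[CH:1][C:8](O)(N[CH:4]=[O:9])[OH:7]>>O=[CH:1][CH:4](N[C:8](O)=[O:7])[OH:9]`, and where does this step stand among its class?

In this step, as in every member of its class, a carbon-carbon bond forms, a hydrogen-oxygen bond forms, a carbon-carbon bond breaks, a hydrogen-oxygen bond breaks, a carbon-oxygen single bond becomes a double bond and a carbon-oxygen double bond becomes a single bond; the members are steps that start from one molecule, all from two public data sets and recomputed here. In the steps of one class the same bonds change and the same ones share an atom; the members have at most 10 non-hydrogen atoms.

In the reactant `[O:9]=[CH:4]N[C:8](O)([OH:7])[CH:1]=O`, C8 carries four groups: the formyl group of C1, two hydroxy groups, one of them O7-H7, and a nitrogen. That nitrogen also bears a second formyl group, with C4 as its carbon and O9 as its oxygen. C4 carries one hydrogen, the nitrogen and the double bond to O9, and the nitrogen is the one link between C8 and C4.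

In the step, C1 leaves C8 for C4: C8-C1 breaks and C4-C1 forms. H7 passes from one oxygen to the other: O7-H7 breaks and O9-H7 forms. C8-O7 rises to a double bond and C4-O9 drops to a single bond. At the saddle point the reacting atoms C1, C4, O9, H7, O7 and C8 form a ring of six atoms. The product `O=[CH:1][CH:4]([OH:9])N[C:8](=[O:7])O` is new in two places: C8, with its remaining hydroxy group and the double bond to O7, now forms a carbamic acid on the nitrogen, and C4 now bears a hydroxy group and the formyl group of C1.

Electronic energies in the gas phase, barriers from the minimum at the reactant end of the path; both levels on geometries from B3LYP-D3(BJ)/def2-SVP. This step's barrier is 69.6 kcal/mol at B3LYP/def2-SVP and 69.1 kcal/mol at B3LYP-D3(BJ)/def2-SVP: it moves by -0.5 kcal/mol. For that change the class's median is -0.9 kcal/mol over 178 steps computed alike; eight of ten lie between -1.9 kcal/mol and 0.0 kcal/mol; this step lies inside that span. Here the allowance outweighs the class's median move, -0.9 kcal/mol; the barrier at B3LYP-D3(BJ)/def2-SVP of a next step computed alike is estimated by its barrier at B3LYP/def2-SVP with the class's median added, give or take 1.0 kcal/mol: the sum lay that near in eight of ten or more of the steps counted. With nothing added this step's barriers at B3LYP/def2-SVP and at B3LYP-D3(BJ)/def2-SVP lie 0.5 kcal/mol apart; the sum with the median, 68.7 kcal/mol, is 0.4 kcal/mol off, within the allowance. The 178 steps counted include this step.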